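The step is drawn as `Clc1cccc([C:9]#[CH:8])c1.C[B:6](C)[Cl:2]>>C[B:6](C)/[C:9](c1cccc(Cl)c1)=[CH:8]\[Cl:2]`. C9 carries a benzene ring with a chlorine atom at its meta position, and C8, the end of the alkyne, carries hydrogen. B6 carries two methyl groups and Cl2. The step drawn here, read from left to right, is a haloboration of an alkyne, boron and the halogen adding to one side over four centres. Partner A is `[CH:8]#[C:9]c1cccc(Cl)c1`, which bears C8 and C9, and partner B is `C[B:6](C)[Cl:2]`, which bears Cl2 and B6.

Two bonds form, C9-B6 and C8-Cl2, and B6-Cl2 breaks. C9-C8 is drawn as a triple bond in partner A and as a double bond in the product. Boron thus ends up on the carbon that bears the ring, and Cl2 on the carbon that bears hydrogen. Three questions are open. Does Cl2 pass from B6 to C8 in a single movement, or does the path pause at an intermediate? Which partner gives up electrons? What does it cost to bend each partner into shape?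

The geometry of the saddle point comes next. The optimised structure, with a single imaginary frequency of 319i cm-1, has lengths of 1.76 Å for C9-B6 and 2.37 Å for C8-Cl2 and 2.02 Å for B6-Cl2 at the transition state. The ends of the path give the frame: B6-Cl2 measuring 1.79 Å at the reactant end of the path on one side, C9-B6 measuring 1.59 Å at the product end of the path and C8-Cl2 measuring 1.75 Å on the other.

Charges are IAO charges and bond orders are Wiberg bond orders in the IAO basis, at B3LYP-D3(BJ)/def2-SVP. How far has each bond come? C9-B6 stands at 59% of its change in bond order at the transition state, C8-Cl2 stands at 28% of its change in bond order, and B6-Cl2 stands at 41% of its change in bond order. C9-B6 is further along than C8-Cl2 at the transition state, and along the path B6-Cl2 and C8-Cl2 change together. On average the three forming and breaking bonds stand at 43% of their change in bond order at the transition state, and the transition state is central. As for the movement of Cl2, the path has a single stage.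

Turning to the flow of electrons, partner A has given up 0.22 e of charge at the transition state, and partner B has taken up 0.22 e of charge at the transition state. Which pair of frontier orbitals lies closer? The gap from the HOMO of partner A to the LUMO of partner B at B3LYP-D3(BJ)/def2-SVP, 6.0 eV, is smaller than the gap from the HOMO of partner B to the LUMO of partner A at B3LYP-D3(BJ)/def2-SVP, 6.5 eV.

The energies remain. Unless something else is named, barriers are counted from the separated molecules and given in free energy (harmonic, 1 atm), in the gas phase, at B3LYP-D3(BJ)/def2-TZVP//B3LYP-D3(BJ)/def2-SVP. Which partner pays for the bending? The electronic distortion energy of partner B at B3LYP-D3(BJ)/def2-SVP in the gas phase, 25.8 kcal/mol, is larger than that of partner A, 14.9 kcal/mol. The attraction between the bent partners enters as well: the 14.9 kcal/mol of electronic energy to distort partner A, the 25.8 kcal/mol of electronic energy to distort partner B and the electronic interaction energy of -21.4 kcal/mol between them add up to the barrier of 19.3 kcal/mol in electronic energy above the separated molecules at B3LYP-D3(BJ)/def2-SVP in the gas phase.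

How high is the barrier? The calculation gives a barrier of 36.0 kcal/mol in free energy (harmonic, 1 atm) above the separated molecules at B3LYP-D3(BJ)/def2-TZVP//B3LYP-D3(BJ)/def2-SVP in the gas phase. Where does the step end? The calculation closes it with a 4.6 kcal/mol reaction energy in free energy (harmonic, 1 atm) between the separate, relaxed molecules of the two sides at B3LYP-D3(BJ)/def2-TZVP//B3LYP-D3(BJ)/def2-SVP in the gas phase.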